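`CC(C)(C)[C:1]1=[C:2](C)[CH2:7][O:9][C:4](=O)[CH2:8]1>>CC(C)(C)[C:1]([C:2](C)=[CH2:7])=[CH2:8].O=[C:4]=[O:9]`
`C[C:2]1=[C:1](F)[CH2:8][C:4](=O)[O:9][CH2:7]1>>C[C:2]([C:1](F)=[CH2:8])=[CH2:7].O=[C:4]=[O:9]`

The two reactions shown share their class: either one, taken from left to right as drawn, is a retro-hetero-Diels-Alder loss of carbon dioxide from a 3,6-dihydro-2-pyranone to a diene. In both members the left-hand side is one molecule, a six-membered cyclic ester, and the right-hand side is two molecules. The ring atoms of the ester, in order, are C1, C2, C7, O9, C4 and C8; C1 and C2 share the ring's double bond, C2 bears a methyl group, C7 and C8 are methylene carbons, and C4 is the carbonyl carbon. On the right-hand side stand carbon dioxide, built from C4, O9 and the carbonyl oxygen, and an open-chain diene with the carbon chain C8, C1, C2, C7. C8-C4 and C7-O9 are lost. C8-C1 rises to a double bond. C2-C7 rises to a double bond. O9-C4 rises to a double bond. C1-C2 drops to a single bond. The one changed group is the substituent on C1: a tert-butyl group in the tert-butyl member, a fluorine atom in the fluoro member. On each side it sits on C1, an atom whose bonds change: C8-C1 and C1-C2 both end there. On the left-hand side C1 is a doubly bonded ring carbon next to C8, the atom that loses C8-C4; on the right-hand side C1 is an inner carbon of the diene, bearing a methylene end. C7, the carbon of C7-O9, lies two bonds from C1.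

The four numbers rest on the structures optimised at B3LYP-D3(BJ)/def2-SVP; lower means further towards the negative; at 1.0 kcal/mol or less apart, two reaction energies are too close to call; the four reaction energies are electronic energies, computed for the gas phase; for both members the reaction energy is taken between the separate, relaxed molecules of the two sides, right-hand side less left-hand side. At B3LYP-D3(BJ)/def2-SVP, 3.2 kcal/mol is computed as the reaction energy of the tert-butyl member, 1.7 kcal/mol as that of the fluoro member, so that the fluoro member lies 1.5 kcal/mol lower. The reaction energies at ωB97M-V/def2-TZVP are 1.3 kcal/mol (the tert-butyl member) and 0.7 kcal/mol (the fluoro member), 0.6 kcal/mol from each other: no lower member is named. The difference, the fluoro member's reaction energy less the tert-butyl member's, is itself a reaction energy: that of a formal exchange, the fluoro member's reaction run forwards and the tert-butyl member's run backwards. Putting ωB97M-V/def2-TZVP in place of B3LYP-D3(BJ)/def2-SVP shifts the tert-butyl member's reaction energy by -1.9 kcal/mol and the fluoro member's by -1.0 kcal/mol; the difference reads -1.5 kcal/mol at B3LYP-D3(BJ)/def2-SVP and -0.6 kcal/mol at ωB97M-V/def2-TZVP and so changes by 0.9 kcal/mol. From 306 reactions of this class 387 pairs were formed and counted: signs aside, the median is 1.3 kcal/mol for a reaction energy's shift and 0.4 kcal/mol for a difference's change, and 1.2 kcal/mol bounds the change in eight pairs out of ten; ranking is possible at B3LYP-D3(BJ)/def2-SVP for 285 pairs: at ωB97M-V/def2-TZVP the ranking comes out the same in 254, opposite in none, too close to call in 31; this pair is part of that count. For one more pair from the class, carry the difference at B3LYP-D3(BJ)/def2-SVP over unchanged; eight times out of ten the difference at ωB97M-V/def2-TZVP lies within 1.2 kcal/mol of that; the ranking is kept in 254 of 285 ranked pairs; single reaction energies are shifted at least twice as much, 1.3 kcal/mol against 0.4 kcal/mol in the median; whether either level is right in itself, these counts do not say. This pair's own difference changes by 0.9 kcal/mol between the two settings, within the rule's 1.2 kcal/mol; the ranking that can be given at B3LYP-D3(BJ)/def2-SVP, with the fluoro member lower, is too close to call at ωB97M-V/def2-TZVP.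

How often such an estimate holds was counted on some computed cases of the class; for further cases it may hold less often.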